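The forecaster could see the structures. It could also see the bonds that change, the level and the medium. What it could not see was any number from the calculation. I start where it started, with the drawing: `C[C:6](=[CH2:3])[C:1](Cl)=[CH2:7].FC(F)[CH:5]=[O:2]>>C[C:6]1=[C:1](Cl)[CH2:7][C@H:5](C(F)F)[O:2][CH2:3]1`.

As drawn, from left to right, this step is a hetero-Diels-Alder reaction of a diene with a heterodienophile.

Partner A is `[CH2:3]=[C:6](C)[C:1](=[CH2:7])Cl`, which bears C1, C3, C6 and C7, and partner B is `[O:2]=[CH:5]C(F)F`, which bears O2 and C5.

I read the atoms off one at a time. C6 carries the methyl group. C1 carries the chlorine. C3 and C7 are the two methylene ends. C5 is the aldehyde carbon and bears the difluoromethyl group. O2 is its oxygen. Two bonds form: C7-C5 and C3-O2. C5-O2 drops to a single bond. C7-C1 and C6-C3 each drop to a single bond as well. C1-C6 rises to a double bond. The product holds a ring of six atoms.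

Now I follow the forecaster's reasoning, one commitment at a time. The forecaster reasoned that the difluoromethyl group would pull electron density from the carbonyl. It reasoned that C5 would be strongly electrophilic and much more reactive than O2. The forecaster expected C7-C5 to be well advanced at the saddle point. It expected the C3-O2 contact to be much longer. The forecaster concluded that one advanced bond and one barely formed bond would make the transition state central. The forecaster inferred its barrier from the pairing of a carbonyl with a diene. It expected the aldehyde and the methyl-bearing diene to narrow the frontier gap.

That is the forecast. I turn to the calculation and take the geometry before any energy.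

The path runs in one stage. The transition state is exo, and the reacting atoms form a ring of six.

I start with the carbon-carbon contact. The optimised structure has a C7-C5 distance of 2.03 Å at the transition state. The forecast of 2.05 Å for C7-C5 proved 0.02 Å too long, which counts as a hit. Next comes a C7-C5 distance of 1.53 Å at the product end of the path.

Now the carbon-oxygen contact. The same saddle point has a C3-O2 distance of 2.13 Å at the transition state. The forecast of 2.45 Å for C3-O2 proved 0.32 Å too long. At the end of the path I find a C3-O2 distance of 1.41 Å at the product end of the path.

Distances alone leave me short of an answer, so I need bond orders too. By bond order is meant the Wiberg bond order in the IAO basis, by charge the IAO charge, at B3LYP-D3(BJ)/def2-SVP. I write down the forming bonds: the bond order of C7-C5 at the transition state, 0.46, is larger than that of C3-O2, 0.29. What about the bonds of the diene unit? The saddle point has C1-C6 with a bond order of 1.32 at the transition state, C7-C1 with a bond order of 1.40 and C6-C3 with a bond order of 1.50. On the aldehyde side stands C5-O2 with a bond order of 1.47.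

How far along is the structure as a whole? C7-C5 has covered 47% of the way to its product bond order. C3-O2 has covered 30% of the way to its product bond order. On average the two forming bonds stand at 38% of their change in bond order. I also note a synchronicity of 0.78 at the transition state. The blind forecast that the transition state would be central does not hold: the saddle point is early.

Next I ask what has happened to the electrons. Partner A has given up 0.26 e of charge at the transition state, and partner B has taken up 0.26 e of charge at the transition state. I check the oxygen at both ends of that stretch: the path has O2 with a charge of -0.34 e at the reactant end of the path and then O2 with a charge of -0.45 e at the transition state. The carbonyl carbon gets the same check, with C5 with a charge of 0.24 e at the reactant end of the path and then C5 with a charge of 0.12 e at the transition state.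

The orbitals come next. I place the HOMO of partner A at -6.7 eV at B3LYP-D3(BJ)/def2-SVP beside the LUMO of partner B at -1.9 eV at B3LYP-D3(BJ)/def2-SVP. The gap from the HOMO of partner B to the LUMO of partner A at B3LYP-D3(BJ)/def2-SVP, 7.0 eV, is larger than the gap from the HOMO of partner A to the LUMO of partner B at B3LYP-D3(BJ)/def2-SVP, 4.8 eV.

Energies remain, and I fix the convention before I touch one. The setting, unless another is named: electronic energy, ωB97M-V/def2-TZVP//B3LYP-D3(BJ)/def2-SVP, the gas phase, with a barrier measured from the separated molecules.

I take the whole step before the climb. From one side of the arrow to the other, the calculation has a -36.1 kcal/mol reaction energy at ωB97M-V/def2-TZVP//B3LYP-D3(BJ)/def2-SVP in the gas phase, in electronic energy, between the separate, relaxed molecules of the two sides.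

What does the climb cost each partner? The electronic distortion energy of partner B at B3LYP-D3(BJ)/def2-SVP in the gas phase, 14.5 kcal/mol, is smaller than that of partner A, 22.2 kcal/mol. I write the balance out in full. The 22.2 kcal/mol of electronic energy to distort partner A, the 14.5 kcal/mol of electronic energy to distort partner B and the electronic interaction energy of -25.4 kcal/mol between them add up to the barrier of 11.3 kcal/mol in electronic energy above the separated molecules at B3LYP-D3(BJ)/def2-SVP in the gas phase.

One figure is still open, and it is the one I have been working toward. The calculation arrives at an 18.6 kcal/mol barrier at ωB97M-V/def2-TZVP//B3LYP-D3(BJ)/def2-SVP in the gas phase, in electronic energy, above the separated molecules. The blind forecast of 24.0 kcal/mol for the barrier in electronic energy above the separated molecules at ωB97M-V/def2-TZVP//B3LYP-D3(BJ)/def2-SVP in the gas phase proved 5.4 kcal/mol too high.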